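In `[C@@]1([OH:4])(Cc2ccncc2)C(N(c2ccccc2)c2c1cccc2)=O.n1(C)c[n+:6]([C:2](=O)C)cc1.O=C(C(C)C)[O-:9]>>c1cccc2c1[C@](C(=O)N2c1ccccc1)(Cc1ccncc1)[O:4][C:2](C)=O.O=C(C(C)C)[OH:9].Cn1c[n:6]cc1`. I have to make O4-C2 and H4-O9, and I have to break C2-N6 and O4-H4. The step is an acyl transfer from an acyl imidazolium ion to an alcohol, with a carboxylate taking the proton.

Now the atoms. O4 is the hydroxyl oxygen of the substrate, and H4 is its hydrogen. The carbon that bears O4 carries no hydrogen. The substrate has a five-membered ring that holds an amide group, with a phenyl group on the nitrogen and a benzene ring fused on. The ring carbon with the hydroxyl group also bears a methylene linked to a pyridine ring.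

Next, the acetyl methylimidazolium. C2 is its carbonyl carbon. C2 bears a methyl group and a carbonyl oxygen, and its third bond goes to N6. N6 belongs to a five-membered ring, and the formal positive charge is drawn on it. The other ring nitrogen bears a methyl group. O9 is an oxygen of the isobutyrate, and it bears the formal negative charge.

On the right of the arrow, O4 bears the acetyl group, the former H4 sits on O9 in the carboxylic acid, and N6 is a neutral ring nitrogen.

I put the open points as questions. How long is each reacting bond at the transition state? Does H4 stand nearer to O4 or to O9 there? How much of C2-N6 remains?

What do C2-N6 and O4-H4 measure in the reactants? I read a C2-N6 distance of 1.45 Å in the path's first minimum and an O4-H4 distance of 1.00 Å at the reactant end.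

What do the new bonds measure in the products? I note an O4-C2 length of 1.36 Å at the path's product end and an H4-O9 distance of 0.98 Å in the path's last minimum.

Now the saddle point. The optimised structure shows lengths of 1.82 Å for O4-C2 and 1.03 Å for H4-O9 and 1.53 Å for C2-N6 and 1.53 Å for O4-H4 at the transition state.

I want a second measure, and for it the bond orders are of Wiberg's kind, computed with GFN2-xTB. How far has each bond changed? Around C2 I find an O4-C2 bond order of 0.45 in the transition structure and a C2-N6 bond order of 0.80. Around H4 I find an O4-H4 bond order of 0.13 and an H4-O9 bond order of 0.70.

Only now do I turn to energy. How high is the climb? Both geometries and energies were produced by a neural network potential named OrbMol v2. The potential was built to copy ωB97M-V/def2-TZVPD. A small network taught on like steps at the potential's target DFT level adjusted the electronic energies and left the geometries unchanged. I fix the setting: gas-phase electronic energy, with barriers counted from the path's first minimum. The climb comes out as a barrier of 11.9 kcal/mol. Only one starting arrangement and conformer of the partners was followed.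

Where does the step finish? The calculation finds a reaction energy of -6.3 kcal/mol from one end of the path to the other, where the products lie together as one complex. Electronic energies contain no zero-point energy, while a hydrogen moves in this step. At the end of this path the imidazole has left the carbon; a shallow tetrahedral adduct on the way is not ruled out at the reference level.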